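In `CCC(=O)[N-:6][N+:2](C)=[CH2:7].FC(F)[C:3]#[CH:5]>>CCC(=O)[N:6]1[N:2](C)[CH2:7][CH:5]=[C:3]1C(F)F` two bonds have to be made, C7-C5 and N6-C3, and the drawing has none that breaks outright. The step drawn here, read from left to right, is a 1,3-dipolar cycloaddition of an azomethine imine to an alkyne.

In `CCC(=O)[N-:6][N+:2](C)=[CH2:7]` the nitrogen N6 carries the formal negative charge and the propanoyl group, while N2 carries the formal positive charge and a methyl group and is double-bonded to the methylene carbon C7. In `FC(F)[C:3]#[CH:5]` C3 bears the difluoromethyl group and C5 is the terminal carbon of the triple bond. The case treated here joins C7 to C5 and N6 to C3, and that pairing alone is discussed. The product `CCC(=O)[N:6]1[C:3](C(F)F)=[CH:5][CH2:7][N:2]1C` contains a five-membered ring. In that ring C7-N2 drops to a single bond, and C5-C3, drawn as a triple bond in the alkyne, stands as a double bond. The difluoromethyl group then sits on C3, the neighbour of N6, and the methylene carbon C7 lies between N2 and C5. Both formal charges are gone from the drawing of the product, N6 keeps its propanoyl group and N2 its methyl group.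

Three matters stand open in the drawing: the place of the transition state, the height of the barrier and the sequence of the two new bonds. Nothing in the drawing gives these; the calculation does, and its path is followed here from the reactant end to the product end.

What follows is electronic energy at B3LYP-D3(BJ)/def2-SVP in the gas phase, with each barrier counted from the complex of the two partners, wherever nothing else is named. Likewise, by bond order is meant the Wiberg bond order in the IAO basis.

The pair to watch is C7-C5 and N6-C3: 2% of the way along the stretch of the path in which the bonds change, the electronic energy at B3LYP-D3(BJ)/def2-SVP in the gas phase lies 3.5 kcal/mol above the complex of the two partners; C7-C5 measures 2.69 Å (bond order 0.06), N6-C3 measures 2.67 Å (0.06).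

Where does the transition state lie? In the calculation, the transition state comes at 33% of the stretch of the path in which the bonds change. Early or late is judged here by the bond orders: on average the two forming bonds have come 25% of their way at the transition state (early under 40%, late over 60%), which makes it early; the place on the way, in per cent of the stretch, is a second measure.

How high is that saddle point? The calculation gives a barrier of 8.6 kcal/mol at B3LYP-D3(BJ)/def2-SVP in the gas phase, in electronic energy, above the complex of the two partners, and beside it stands a barrier of 11.9 kcal/mol at ωB97M-V/def2-TZVP//B3LYP-D3(BJ)/def2-SVP in the gas phase, in electronic energy, above the complex of the two partners.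

Do C7-C5 and N6-C3 change together or one after the other? Along the path C7-C5 changes before N6-C3. C7-C5 has made half of its change by 44% of the stretch of the path in which the bonds change, and N6-C3 has made half of its change by 62% of that stretch.

Beyond the transition state the bonds to read are again C7-C5 and N6-C3: 74% of the way along the stretch of the path in which the bonds change, the electronic energy at B3LYP-D3(BJ)/def2-SVP in the gas phase lies 17.4 kcal/mol below the complex of the two partners; C7-C5 measures 1.58 Å (bond order 0.93), N6-C3 measures 1.93 Å (0.69). The point at 74% of that stretch is not the path's end: its energy stands 41.6 kcal/mol above the minimum at the product end of the path. The step carries a reaction energy of -59.0 kcal/mol at B3LYP-D3(BJ)/def2-SVP in the gas phase, in electronic energy, between the minima at the two ends of the path.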